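Which bonds have to be made and broken in `C1CCCC(C1)COc1c2c(o[cH:3][c:9](c2=O)CNc2ccc(O)cc2)ccc1.[CH3:5]>>C1([C:9]([C@@H:3]([CH3:5])Oc2c1c(OCC1CCCCC1)ccc2)CNc1ccc(O)cc1)=O`? C3-C5 forms, joining the methyl radical to the ring carbon C3, and no bond is drawn as breaking. C9-C3 becomes single.

In kind, the step is an attack of a small carbon radical on a ring carbon of a six-membered aromatic ring.

What sits on and next to the reacting atoms? The oxygen-containing ring of the substrate has six members, and it is fused to a benzene ring that carries the cyclohexylmethoxy group. C3 carries one hydrogen and is bonded to the ring oxygen. C9 is bonded to the carbonyl carbon and carries a methylene group, which leads to the amine nitrogen and its hydroxyphenyl ring. In the product, C3 bears hydrogen, methyl and the ring oxygen, and C9 is drawn as the radical carbon.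

How far apart are the two carbons of the new bond at the transition state? The calculation yields C3-C5 of length 2.24 Å at the transition state, and the product side shows C3-C5 of length 1.53 Å in the path's last minimum.

And what of the ring bond? The three pictures show C9-C3 of length 1.33 Å at the start of the path, C9-C3 measuring 1.36 Å in the transition structure and C9-C3 measuring 1.49 Å at the product end.

How large is the barrier, and where does the step end? For these energies, the measure is gas-phase electronic energy, from the isolated molecules. The origin of the geometries and energies is a neural network potential, OrbMol v2. The climb comes out as a barrier of 5.3 kcal/mol. The step as a whole comes with a reaction energy of -28.7 kcal/mol, between the isolated, relaxed molecules of both sides. The path started from a single starting conformer. The potential approximates ωB97M-V with def2-TZVPD. The energy of the separated reactants was raised by four tenths of a kcal/mol, to agree with DFT on like steps.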